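Start with what is drawn: `[N-:9]=[N+:3]=[O:2].CC(C)[C:5]1=[CH:8]CCC1>>CC(C)[C@@:5]12CCC[C@@H:8]1[O:2][N:3]=[N:9]2`. C5 carries the isopropyl group and belongs to the five-membered ring. C8, its neighbour across the double bond in that ring, carries one hydrogen. In the other molecule N9 and O2 are the two ends, with N3 between them. As drawn, O2-C8 forms and N9-C5 forms, and the product holds a new five-membered ring fused to the old one.

The step drawn here, read from left to right, is a 1,3-dipolar cycloaddition of nitrous oxide to an alkene.

What can be asked before any number is known? How hard the addition should be comes first. The forecaster reasoned that this dipole was a poor one, reluctant to bend. It expected a large part of the barrier to go into bringing the dipole's ends into the geometry of the forming ring. The forecaster thought that an electron-rich alkene would pull the barrier down somewhat. It also expected the isopropyl group on C5 to work against that, since the dipole would have to come close to a branched substituent. And the energy of the whole step? The forecaster reasoned that two new sigma bonds in place of two pi bonds would be favourable. It expected the strong pi bonds of the dipole and the weak nitrogen-oxygen bond of the new ring to offset much of that gain. The forecaster concluded that the step would be exothermic.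

A number needs its terms: unless something else is named, an energy here is an electronic energy at ωB97M-V/def2-TZVP on geometries from B3LYP-D3(BJ)/def2-SVP in the gas phase and a barrier is counted from the separated molecules. How high is the climb, then? The calculation finds a 27.4 kcal/mol barrier at ωB97M-V/def2-TZVP//B3LYP-D3(BJ)/def2-SVP in the gas phase, in electronic energy, above the separated molecules. The blind forecast of 28.0 kcal/mol for the barrier in electronic energy above the separated molecules at ωB97M-V/def2-TZVP//B3LYP-D3(BJ)/def2-SVP in the gas phase came out 0.6 kcal/mol too high, which counts as a hit.

From where is it counted? The reactant end of the path is a minimum of its own, the complex of the two partners. Counting from it, the climb comes out as a 30.1 kcal/mol barrier at ωB97M-V/def2-TZVP//B3LYP-D3(BJ)/def2-SVP in the gas phase, in electronic energy, above the complex of the two partners. The distance between the two zeros can also be asked of the level that made the geometries. Counted from the complex of the two partners the barrier in electronic energy at B3LYP-D3(BJ)/def2-SVP in the gas phase is 4.3 kcal/mol higher than counted from the separated molecules. One caution: in a basis of this size each partner borrows the other's basis functions once the two are close, which lowers the complex and the transition state by a few kcal/mol against the separated molecules (basis-set superposition).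

Now hold the geometries still and change only the method. What does each choice give? Side by side, on the geometries optimised at B3LYP-D3(BJ)/def2-SVP, the saddle point's and those of the minima on both sides, the barrier in electronic energy above the separated molecules in the gas phase comes to 21.6 kcal/mol at B3LYP-D3(BJ)/def2-SVP, 26.6 kcal/mol at B3LYP/6-31G(d), 25.3 kcal/mol at B3LYP-D3(BJ)/def2-TZVP, 26.1 kcal/mol at M06-2X/6-311+G(d,p) and 27.4 kcal/mol at ωB97M-V/def2-TZVP. How far does each stand from the geometry's own level? From B3LYP-D3(BJ)/def2-SVP to B3LYP/6-31G(d)//B3LYP-D3(BJ)/def2-SVP the barrier, counted from the separated molecules, rises by 5.0 kcal/mol; both barriers are in electronic energy in the gas phase. Next, from B3LYP-D3(BJ)/def2-SVP to B3LYP-D3(BJ)/def2-TZVP//B3LYP-D3(BJ)/def2-SVP the barrier, counted from the separated molecules, rises by 3.7 kcal/mol; both barriers are in electronic energy in the gas phase. Then, from B3LYP-D3(BJ)/def2-SVP to M06-2X/6-311+G(d,p)//B3LYP-D3(BJ)/def2-SVP the barrier, counted from the separated molecules, rises by 4.5 kcal/mol; both barriers are in electronic energy in the gas phase.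

Where does the step lead? The path has a reaction energy of -14.2 kcal/mol at ωB97M-V/def2-TZVP//B3LYP-D3(BJ)/def2-SVP in the gas phase, in electronic energy, between the minima at the two ends of the path. It also carries a reaction energy of -8.0 kcal/mol at B3LYP-D3(BJ)/def2-SVP in the gas phase, in electronic energy, between the minima at the two ends of the path. The separated partners yield a reaction energy of -17.0 kcal/mol at ωB97M-V/def2-TZVP//B3LYP-D3(BJ)/def2-SVP in the gas phase, in electronic energy, between the separate, relaxed molecules of the two sides. The blind forecast of -20.0 kcal/mol for the reaction energy in electronic energy between the separate, relaxed molecules of the two sides at ωB97M-V/def2-TZVP//B3LYP-D3(BJ)/def2-SVP in the gas phase came out 3.0 kcal/mol too low.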